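Let us start with what is drawn on the board. The reactant `C[C:3]1(O)[CH2:4][C:7](=O)[C:2]1(C)C` is a ring of four carbons. C3 carries a hydroxyl group and a methyl group. C2 carries two methyl groups. C4 is a methylene carbon, and C7 is the carbonyl carbon, sitting between C4 and C2. On the product side we have `C[C:3](O)=[C:2](C)C` and `O=[C:7]=[CH2:4]`. Reading one side against the other, C3-C4 breaks and C2-C7 breaks. C3-C2 rises to a double bond, and C4-C7 rises to a double bond. The whole reaction is `C[C:3]1(O)[CH2:4][C:7](=O)[C:2]1(C)C>>C[C:3](O)=[C:2](C)C.O=[C:7]=[CH2:4]`.

What would one expect from the structures alone? The forecaster reasoned that stretching C3-C4 should put positive character on C3, where the oxygen lone pair of the hydroxyl group could take it up, and that the negative character left on C4 would spread onto the neighbouring carbonyl oxygen. The forecaster thought that cleaving C2-C7 would be supported only by the two methyl groups on C2, so it expected C3-C4 to change before C2-C7. It pictured a single saddle point but expected two stages along the way. The forecaster assumed that the products lie above the reactant in energy, so the transition state should be late. For the barrier, the forecaster argued that the hydroxyl group and the two methyl groups should bring it down from the value of an unsubstituted ring.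

Now we walk the path from the reactant end. Two conventions before any number goes on the board. For the energies, barriers are counted from the minimum at the reactant end of the path; unless something else is named they are given in electronic energy, in the gas phase, at B3LYP-D3(BJ)/def2-SVP. For the bonds, the bond orders are of Wiberg's kind, in the IAO basis and the charges are IAO charges.

We look at the two ring bonds at the start of the stretch: at 1% of the stretch of the path in which the bonds change the electronic energy at B3LYP-D3(BJ)/def2-SVP in the gas phase is 12.8 kcal/mol above the minimum at the reactant end of the path, with C3-C4 at 1.74 Å (bond order 0.85), C2-C7 at 1.53 Å (0.92).

Where is the top of the path? In the calculation the transition state lies at 53% of the stretch of the path in which the bonds change. On the position, the blind forecast that the transition state would be late does not hold: judged by how far the bond changes have come, the transition state is central. At that point, at the transition state, C3-C4 is further along than C2-C7.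

How high is it? The saddle point stands for a 36.1 kcal/mol barrier in electronic energy above the minimum at the reactant end of the path at B3LYP-D3(BJ)/def2-SVP in the gas phase. Beside it we write the single-point value on the same geometry, a 42.8 kcal/mol barrier in electronic energy above the minimum at the reactant end of the path at ωB97M-V/def2-TZVP//B3LYP-D3(BJ)/def2-SVP in the gas phase. As for the height, the blind forecast of 42.0 kcal/mol for the barrier in electronic energy above the minimum at the reactant end of the path at B3LYP-D3(BJ)/def2-SVP in the gas phase was 5.9 kcal/mol too high.

Beyond the top we keep our eyes on the same two bonds, on the side of the ring where the ketene fragment is leaving: at 77% of the stretch of the path in which the bonds change the electronic energy at B3LYP-D3(BJ)/def2-SVP in the gas phase is 31.3 kcal/mol above the minimum at the reactant end of the path, with C3-C4 at 2.81 Å (bond order 0.04), C2-C7 at 2.06 Å (0.31).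

What remains is the question of sequence, and for that we mark where each bond passes its midpoint. For the bond at the hydroxyl carbon, C3-C4 is half changed at 34% of the stretch of the path in which the bonds change. For the bond at the carbonyl carbon, C2-C7 is half changed at 68% of that stretch. The sequence: the blind forecast that C3-C4 would change before C2-C7 along the path holds: along the path C3-C4 changes before C2-C7. The forecast that the path would run in two stages does not hold: along the path the bonds change in one stage.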